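Note to self, reading straight off `[CH:6]#[N+:9][CH2-:8].CO/[CH:7]=[CH:1]/C>>CO[C@H:7]1[CH2:8][N:9]=[CH:6][C@@H:1]1C`: a methoxy group sits on C7 and a methyl group on C1, C6 bears one hydrogen, and C8 bears two. The step drawn here, read from left to right, is a 1,3-dipolar cycloaddition of a nitrile ylide to an alkene.

The ylide, `[CH:6]#[N+:9][CH2-:8]`, is an open chain of three heavy atoms. C6 is the terminal carbon, triply bonded to N9. N9 is the middle atom and carries the formal plus charge. C8 is the methylene end and carries the formal minus charge. The alkene, `C/[CH:1]=[CH:7]/OC`, is uncharged and has its double bond between C1 and C7. The methoxy oxygen is attached directly to C7, and each of the two alkene carbons also bears one hydrogen. The methoxy group and the methyl group are drawn trans across that double bond. Neither reactant holds a ring.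

Now the bonds, with the two ends of the ylide going to the two alkene carbons. C6-C1 forms, which joins the hydrogen-bearing end of the ylide to the carbon with the methyl group. C8-C7 forms, which joins the methylene end to the carbon with the methoxy group. Two bonds form, both between carbons, and nothing breaks. C1-C7 drops to a single bond. N9-C8 is drawn single on both sides.

The product, `CO[C@H:7]1[CH2:8][N:9]=[CH:6][C@@H:1]1C`, has a new five-membered ring of four carbons and one nitrogen. Its ring runs C7, C8, N9, C6, C1 and back to C7. The formal charges are gone, and C6 and N9 are now joined by a double bond. C1 and C7 are new stereocentres, each drawn with a defined configuration.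

Counted from the separated molecules; in this class two molecules meet at the saddle point; all at B3LYP-D3(BJ)/def2-SVP, geometries and harmonic frequencies too, as ideal gases at 298.15 K and 1 atm each. From electronic to Gibbs free energy a barrier adds three changes: zero-point energy, thermal enthalpy, and entropy times minus the temperature. This reaction's barrier: 10.6 kcal/mol in electronic energy, 23.2 kcal/mol in free energy; the correction is +12.6 kcal/mol. The entropy term alone comes to +12.1 kcal/mol: at the saddle point two molecules move as one unit, and free motion has turned into vibration. 104 reactions of the class are counted: their median correction is +13.2 kcal/mol, and four of five run from +12.6 kcal/mol to +13.8 kcal/mol; here it lies at the lower end of that range. For a further reaction of the class: its electronic barrier plus 13.2 kcal/mol, margin 0.6 kcal/mol: enough in at least four of five counted reactions. Here: 10.6 kcal/mol plus 13.2 kcal/mol makes 23.8 kcal/mol, against 23.2 kcal/mol computed: 0.6 kcal/mol apart, inside the margin.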